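Question: by what do the exo and endo paths from `C/C=C/C=C/C` and `C=CC=O` differ, and what barrier does each path have?

The answer starts from the drawn structures. In the diene `C/[CH:5]=[CH:9]/[CH:7]=[CH:8]/C` the four-carbon chain runs C5, C9, C7, C8, and a methyl group sits on each end, on C5 and on C8. In the carbonyl partner `C=C[CH:6]=[O:4]` the carbon C6 carries a vinyl group and is double-bonded to O4. The bond changes are the same on both paths. C5-C6 and C8-O4 form, and a ring of six atoms closes. C9-C7 rises to a double bond, while C5-C9, C7-C8 and C6-O4 each drop to a single bond.

The fork therefore lies in the name of the path, with the bonds shared. The exo path leads to `C=C[C@@H:6]1[O:4][C@@H:8](C)[CH:7]=[CH:9][C@H:5]1C` and the endo path leads to `C=C[C@H:6]1[O:4][C@@H:8](C)[CH:7]=[CH:9][C@H:5]1C`. These two products differ in the configuration at C6, the atom that bears the vinyl group.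

From these structures the forecaster expected that overlap of the vinyl group with the diene would help the endo path. It thought that contacts between the vinyl hydrogens and the diene would work against this overlap. The forecaster judged that the overlap would outweigh that cost, so that the endo path would have the lower barrier. The forecaster also thought that carbonyl partners would gain less from such overlap than all-carbon ones, and that the gap between the two barriers should be small.

Barriers are counted from the separated molecules; unless something else is named they are given in electronic energy, in the gas phase, at ωB97M-V/def2-TZVP//B3LYP-D3(BJ)/def2-SVP. On the order of the two paths, the blind forecast that the endo path would have the lower barrier holds: the barrier in electronic energy above the separated molecules at ωB97M-V/def2-TZVP//B3LYP-D3(BJ)/def2-SVP in the gas phase on the exo path, 25.4 kcal/mol, is higher than that on the endo path, 24.1 kcal/mol. The blind forecast of 1.2 kcal/mol for the gap by which the endo path would lie below the other, both barriers taken in electronic energy above the separated molecules at ωB97M-V/def2-TZVP//B3LYP-D3(BJ)/def2-SVP in the gas phase, came out 0.1 kcal/mol too small, which counts as a hit.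

The endo path is favoured over the exo path, of the paths computed, and the barrier in electronic energy above the separated molecules at ωB97M-V/def2-TZVP//B3LYP-D3(BJ)/def2-SVP in the gas phase of the endo path lies 1.3 kcal/mol below that of the exo path.

Now the transition states. The bond orders are of Wiberg's kind, in the IAO basis and the charges are IAO charges, at B3LYP-D3(BJ)/def2-SVP. The transition state is central in both paths. The two forming bonds can then be compared within each path: at the exo transition state, C5-C6 and C8-O4 are about equally far along, and C5-C6 and C8-O4 are about equally far along at the endo transition state. Side by side, the two paths are about the same in the mean share of their change in bond order that the two forming bonds have made, the charge on C5, the charge on C8, the charge on C6, the charge on O4 and the synchronicity, all at the transition state.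

The products come next: the reaction energy in electronic energy between the separate, relaxed molecules of the two sides at ωB97M-V/def2-TZVP//B3LYP-D3(BJ)/def2-SVP in the gas phase on the endo path, -24.3 kcal/mol, is lower than that on the exo path, -22.9 kcal/mol. Finally, with the energies taken from the geometry's own level, the barrier in electronic energy above the separated molecules at B3LYP-D3(BJ)/def2-SVP in the gas phase on the exo path, 20.2 kcal/mol, and that on the endo path, 19.3 kcal/mol, are about the same.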